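How high is the barrier on each of the four paths by which `C=CC(=C)Br` and `C/N=C/C1CCC1` combine into a six-membered ring, and what sets their transition states apart?

In the diene `Br[C:9]([CH:7]=[CH2:5])=[CH2:8]`, bromine sits on the inner carbon C9, which is joined to the methylene end C8. The other inner carbon, C7, is joined to the methylene end C5. In the imine `C/[N:2]=[CH:3]/C1CCC1`, a methyl group sits on N2 and a cyclobutyl group sits on C3.

Each path makes two new bonds, and the two methylene ends must find C3 and N2. On the meta paths C8-C3 and C5-N2 form, as drawn in `Br[C:9]([CH:7]=[CH2:5])=[CH2:8].C/[N:2]=[CH:3]/C1CCC1>>C[N:2]1[CH2:5][CH:7]=[C:9](Br)[CH2:8][C@@H:3]1C1CCC1`. On the para paths C5-C3 and C8-N2 form, as drawn in `Br[C:9]([CH:7]=[CH2:5])=[CH2:8].C/[N:2]=[CH:3]/C1CCC1>>C[N:2]1[CH2:8][C:9](Br)=[CH:7][CH2:5][C@@H:3]1C1CCC1`. In all four, C3-N2, C8-C9 and C5-C7 drop to single bonds and C7-C9 rises to a double bond. The reacting atoms form a ring of six atoms at each transition state. Each pairing comes as an exo and an endo path, with cyclobutyl as the reference group.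

From the structures one would expect the diene end richest in electron density to reach for C3, the electrophilic site of the imine. The forecaster reasoned that bromine on C9 would push lone-pair density into the adjacent double bond and make C8 the more nucleophilic end. Both meta paths should therefore profit from the better match in C8-C3. The forecaster judged that endo would cost more than exo for each pairing, with the cyclobutyl group tucked beneath the diene. The forecaster expected that the barriers would rise from exo meta through endo meta and exo para to endo para.

Here the level is ωB97M-V/def2-TZVP//B3LYP-D3(BJ)/def2-SVP in the gas phase, energies are told in electronic energy and a barrier is measured from the separated molecules, save where something else is named. The blind forecast that the barriers would rise in the order the exo meta path, the endo meta path, the exo para path and the endo para path does not hold: in rising order of the barrier in electronic energy above the separated molecules at ωB97M-V/def2-TZVP//B3LYP-D3(BJ)/def2-SVP in the gas phase: the exo meta path, 21.1 kcal/mol, and the exo para path, 22.1 kcal/mol, about the same; the endo meta path, 23.3 kcal/mol; the endo para path, 24.5 kcal/mol.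

Now to the transition states themselves. Bond orders are Wiberg bond orders in the IAO basis, at B3LYP-D3(BJ)/def2-SVP. The forming bonds come out at 2.56 Å for C8-C3 and 1.89 Å for C5-N2 at the transition state of the exo meta path, and the two forming bonds have made 36% of their change in bond order on average. The endo meta structure has 2.33 Å for C8-C3 and 1.97 Å for C5-N2 at the transition state of the endo meta path, and the two forming bonds have made 40% of their change in bond order on average. The endo para structure has 2.31 Å for C5-C3 and 1.96 Å for C8-N2 at the transition state of the endo para path, and the two forming bonds have made 40% of their change in bond order on average. The exo para structure has 2.61 Å for C5-C3 and 1.88 Å for C8-N2 at the transition state of the exo para path, and the two forming bonds have made 36% of their change in bond order on average.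

Back to the energies. For the two exo paths, the barrier in electronic energy above the separated molecules at ωB97M-V/def2-TZVP//B3LYP-D3(BJ)/def2-SVP in the gas phase of the exo para path and that of the exo meta path lie 1.0 kcal/mol apart, which counts as about the same. The exo meta path and the exo para path lie too close to name a winner. Within the meta pair, the barrier in electronic energy above the separated molecules at ωB97M-V/def2-TZVP//B3LYP-D3(BJ)/def2-SVP in the gas phase of the endo meta path lies 2.2 kcal/mol above that of the exo meta path. Across the series, the barrier in electronic energy above the separated molecules at ωB97M-V/def2-TZVP//B3LYP-D3(BJ)/def2-SVP in the gas phase of the endo para path lies 3.4 kcal/mol above that of the exo meta path.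

How evenly do the two forming bonds advance at each saddle point? In rising order of the synchronicity at the transition state: the exo para path, 0.59, and the exo meta path, 0.63, about the same; the endo para path, 0.80, and the endo meta path, 0.81, about the same. Within the exo pair, at the transition state of the exo meta path, C8-C3 is less advanced than C5-N2, and at the transition state of the exo para path, C5-C3 is less advanced than C8-N2.

Where on the path does each saddle point lie? The transition state of the exo meta path is early, and the transition state of the endo meta path is early. Next, the transition state of the endo para path is central, and the transition state of the exo para path is early.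

There remain the products of the four paths. On that side, in rising order of the reaction energy in electronic energy between the separate, relaxed molecules of the two sides at ωB97M-V/def2-TZVP//B3LYP-D3(BJ)/def2-SVP in the gas phase: the exo para path, -35.2 kcal/mol, and the endo para path, -35.1 kcal/mol, and the endo meta path, -34.8 kcal/mol, and the exo meta path, -34.8 kcal/mol, about the same.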